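Groups around the reacting atoms, from the drawing: `[H]/N=[CH:6]\[C:9](=C)/[CH:5]=[N:7]/N>>[H]/N=[CH:6]\[N:7](N)[CH:5]=[C:9]=C`. C6 is the carbon of a terminal imine, with one hydrogen, and it hangs on C9. C9 also carries a methylene end and is joined to C5. C5 has one hydrogen and a double bond to N7, and N7 bears an amino group. On the right of the arrow C6 sits on N7, and C5, C9 and the methylene carbon make up an allene. So C6-N7 forms, C9-C6 breaks, C9-C5 rises to a double bond and C5-N7 drops to a single bond. The reacting atoms C6, C9, C5 and N7 form a ring of four atoms at the transition state.

What would one guess from this alone? The forecaster reasoned that the amino group would make N7 a good nucleophile. It also reasoned that the imine carbon C6 would be electrophilic, with its nitrogen able to take up the incoming electron pair. From that, N7 should attack C6, with C6-N7 forming ahead of the cleavage of C9-C6. Only with the new bond largely in place should C9-C6 lengthen and the allene unfold. The forecaster concluded that the path would run in two stages. The forecaster argued that the conjugated chain of the reactant would be traded for a less stable allene. The forecaster concluded that the transition state should sit late and look like the allene product. The forecaster judged the barrier from an uphill step, a four-membered cyclic transition state and partial charge separation.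

Now the calculation. For everything that comes, barriers are counted from the minimum at the reactant end of the path; unless something else is named they are given in electronic energy, in the gas phase, at B3LYP-D3(BJ)/def2-SVP. Also, bond orders are Wiberg bond orders in the IAO basis.

Take C6-N7 and C9-C6 on the climb. 24% into the stretch of the path in which the bonds change, the electronic energy at B3LYP-D3(BJ)/def2-SVP in the gas phase stands at 41.7 kcal/mol above the minimum at the reactant end of the path; C6-N7 is 2.10 Å long (bond order 0.12), C9-C6 is 1.57 Å long (0.93).

Where does the transition state lie? The transition state comes at 54% of the stretch of the path in which the bonds change. The blind forecast that the transition state would be late does not hold: judged by how far the bond changes have come, the transition state is central.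

How high is the saddle point? The calculation gives a 78.3 kcal/mol barrier in electronic energy above the minimum at the reactant end of the path at B3LYP-D3(BJ)/def2-SVP in the gas phase. Next to it stands a 79.7 kcal/mol barrier in electronic energy above the minimum at the reactant end of the path at ωB97M-V/def2-TZVP//B3LYP-D3(BJ)/def2-SVP in the gas phase. On the height, the blind forecast of 40.0 kcal/mol for the barrier in electronic energy above the minimum at the reactant end of the path at B3LYP-D3(BJ)/def2-SVP in the gas phase was 38.3 kcal/mol too low.

Do C6-N7 and C9-C6 change together or one after the other? The blind forecast that C6-N7 would change before C9-C6 along the path does not hold: along the path C6-N7 and C9-C6 change together. On the form of the path, the forecast that the path would run in two stages does not hold: the path has a single stage.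

Back to C6-N7 and C9-C6 on the descent. 76% into the stretch of the path in which the bonds change, the electronic energy at B3LYP-D3(BJ)/def2-SVP in the gas phase stands at 52.4 kcal/mol above the minimum at the reactant end of the path; C6-N7 is 1.50 Å long (bond order 0.92), C9-C6 is 2.32 Å long (0.06).

Note for later: the point at 76% of that stretch is not the path's end: its energy stands 29.1 kcal/mol above the minimum at the product end of the path. The step has a reaction energy in electronic energy between the minima at the two ends of the path at B3LYP-D3(BJ)/def2-SVP in the gas phase that comes to 23.3 kcal/mol.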